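Let us put the step on the board: `C[Se@:5](=[O:7])[C@:9]1(c2cccnc2)CC[CH2:8]1>>C[Se:5][OH:7].c1cncc([C:9]2=[CH:8]CC2)c1`. As drawn, from left to right, this step is a selenoxide syn elimination.

The forecaster thought of the oxygen on selenium as an internal base that would reach over and pick up the hydrogen on the neighbouring ring carbon. We can read the frame off the drawing. C9 carries selenium and the pyridyl ring, C8 is its neighbour in the four-membered ring, and H8 sits on C8. In the drawing H8-O7 forms, while H8-C8 and C9-Se5 break. The forecaster pictured these changes running through a cyclic arrangement of Se5, O7, H8, C8 and C9.

How high should the climb be? The forecaster reasoned that the new double bond would be conjugated with the pyridyl ring. It also thought that selenium should leave a fully substituted carbon readily. The forecaster argued that the four-membered ring should hold selenium and H8 nearly eclipsed, and that this should spare the step any conformational cost. Against these gains the forecaster expected a price as the ring carbons would flatten. The forecaster judged that these effects would balance into one figure for the barrier.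

The forecaster reasoned that a soft heavy selenium would let its bond to C9 stretch easily, and that the substituted carbon would shed it gladly. The forecaster expected H8 to sit between C8 and O7 at the saddle point. The forecaster concluded that the changing bonds would be evenly advanced and that the product end would lie mildly below the start, and therefore that the transition state would be central.

Now we let the calculation speak, beginning at the carbon that carries selenium. The optimised reactant has a C9-Se5 distance of 2.04 Å at the reactant end of the path, and the saddle point has a C9-Se5 distance of 2.63 Å at the transition state. The forecast of 2.40 Å for C9-Se5 came out 0.23 Å too short.

We move across the ring to the hydrogen on C8. Here the reactant has an H8-C8 distance of 1.10 Å at the reactant end of the path, and the saddle point has an H8-C8 distance of 1.28 Å at the transition state. The forecast of 1.32 Å for H8-C8 came out 0.04 Å too long, which counts as a hit.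

On the oxygen side we write down an H8-O7 distance of 1.33 Å, next to an H8-O7 distance of 0.98 Å at the product end of the path. The saddle point carries a single imaginary frequency of 861i cm-1. Which bonds take part in that motion? H8-O7 makes up 57% of the stretching of the three forming and breaking bonds in the imaginary mode, H8-C8 makes up 42% of the stretching of the three forming and breaking bonds in the imaginary mode, and C9-Se5 makes up 0% of the stretching of the three forming and breaking bonds in the imaginary mode.

Next we turn to the electrons, and bond orders are Wiberg bond orders in the IAO basis and charges are IAO charges, at B3LYP-D3(BJ)/def2-SVP. At the saddle point we find an H8-C8 bond order of 0.53 at the transition state, beside an H8-O7 bond order of 0.36 and a C9-Se5 bond order of 0.33. The ring bond and the bond from selenium to oxygen stand at a C8-C9 bond order of 1.26 and an Se5-O7 bond order of 1.09. Selenium starts as Se5 with a charge of 1.07 e at the reactant end of the path and appears at the saddle point as Se5 with a charge of 0.66 e at the transition state.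

How far has each bond come? H8-O7 stands at 43% of its change in bond order, H8-C8 stands at 45% of its change in bond order, and C9-Se5 stands at 57% of its change in bond order. On average the three forming and breaking bonds stand at 48% of their change in bond order. The blind forecast that the transition state would be central holds: the saddle point is central.

That leaves the energies, and energies are given in electronic energy at ωB97M-V/def2-TZVP//B3LYP-D3(BJ)/def2-SVP in the gas phase and a barrier is counted from the minimum at the reactant end of the path, unless something else is named. For the step as a whole we find a reaction energy of -2.5 kcal/mol at ωB97M-V/def2-TZVP//B3LYP-D3(BJ)/def2-SVP in the gas phase, in electronic energy, between the minima at the two ends of the path. The climb itself comes out as a 27.0 kcal/mol barrier at ωB97M-V/def2-TZVP//B3LYP-D3(BJ)/def2-SVP in the gas phase, in electronic energy, above the minimum at the reactant end of the path. The blind forecast of 20.0 kcal/mol for the barrier in electronic energy above the minimum at the reactant end of the path at ωB97M-V/def2-TZVP//B3LYP-D3(BJ)/def2-SVP in the gas phase came out 7.0 kcal/mol too low.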